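In `COC(C[CH:7]=[O+:3][BH3-:4])OC`, C7 carries one hydrogen and a methylene group, and that methylene group joins it to the acetal carbon with its two methoxy groups. C7 is double-bonded to O3, and O3 is bonded to B4, which carries three hydrogens, among them H4. O3 bears the positive formal charge and B4 the negative one. The step as drawn is `COC(C[CH:7]=[O+:3][BH3-:4])OC>>COC(C[CH2:7][O:3][BH2:4])OC`. The step drawn here, read from left to right, is a hydride shift from boron to carbon in the Lewis adduct of a borane and a carbonyl compound. H4-C7 forms and B4-H4 breaks, while C7-O3 drops to a single bond. In the product, C7 carries two hydrogens and both formal charges are gone.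

The forecaster reasoned that coordination of B4 to O3 should make C7 strongly electrophilic. The forecaster assumed that the acetal was too remote to conjugate with the carbonyl group. It should act as a mildly electron-withdrawing alkyl group. An aldehyde carbon with one alkyl substituent should be open to the hydride, and the transfer should meet no serious hindrance. Coordination should also hold the hydride close to the carbon, and the polarization of the complex should ease the transfer. The forecaster expected a negative reaction energy. It reasoned that a new carbon-hydrogen bond and a full boron-oxygen single bond should outweigh the loss of the carbon-oxygen pi bond and a borane hydride. The product boron should also regain a planar, relaxed geometry.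

What follows is electronic energy at ωB97M-V/def2-TZVP on geometries from B3LYP-D3(BJ)/def2-SVP in the gas phase wherever nothing else is named, with each barrier counted from the reactant at its lowest located minimum. For this step the calculation arrives at a 13.5 kcal/mol barrier in electronic energy above the reactant at its lowest located minimum at ωB97M-V/def2-TZVP//B3LYP-D3(BJ)/def2-SVP in the gas phase. The blind forecast of 9.0 kcal/mol for the barrier in electronic energy above the reactant at its lowest located minimum at ωB97M-V/def2-TZVP//B3LYP-D3(BJ)/def2-SVP in the gas phase was 4.5 kcal/mol too low.

Another zero serves as well, and with it the calculation reports a 13.5 kcal/mol barrier in electronic energy above the minimum at the reactant end of the path at ωB97M-V/def2-TZVP//B3LYP-D3(BJ)/def2-SVP in the gas phase.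

The choice of functional and basis set comes next: the barrier in electronic energy above the reactant at its lowest located minimum in the gas phase, always with the saddle point and the minima on both sides as optimised at B3LYP-D3(BJ)/def2-SVP, comes to 15.1 kcal/mol at B3LYP-D3(BJ)/def2-SVP, 14.5 kcal/mol at M06-2X/6-31G(d), 13.6 kcal/mol at ωB97X-D/6-311+G(d,p) and 13.5 kcal/mol at ωB97M-V/def2-TZVP. Going from B3LYP-D3(BJ)/def2-SVP to M06-2X/6-31G(d)//B3LYP-D3(BJ)/def2-SVP, in electronic energy in the gas phase, moves the barrier, counted from the reactant at its lowest located minimum, by 0.6 kcal/mol, which counts as about the same. In the next comparison, going from B3LYP-D3(BJ)/def2-SVP to ωB97X-D/6-311+G(d,p)//B3LYP-D3(BJ)/def2-SVP, in electronic energy in the gas phase, lowers the barrier, counted from the reactant at its lowest located minimum, by 1.5 kcal/mol.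

The step leads on to the alkoxyborane `BOCCC(OC)OC`. The calculation yields a reaction energy in electronic energy between the minima at the two ends of the path at ωB97M-V/def2-TZVP//B3LYP-D3(BJ)/def2-SVP in the gas phase that comes to -38.9 kcal/mol. The path shows a reaction energy in electronic energy between the minima at the two ends of the path at B3LYP-D3(BJ)/def2-SVP in the gas phase that comes to -38.3 kcal/mol. The step has a reaction energy in electronic energy between the separate, relaxed molecules of the two sides at ωB97M-V/def2-TZVP//B3LYP-D3(BJ)/def2-SVP in the gas phase that comes to -39.0 kcal/mol. The blind forecast of -34.0 kcal/mol for the reaction energy in electronic energy between the separate, relaxed molecules of the two sides at ωB97M-V/def2-TZVP//B3LYP-D3(BJ)/def2-SVP in the gas phase was 5.0 kcal/mol too high.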